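`O=[C:6]([N:3]1[CH2:9][CH2:5][N:1]([CH2:10][CH2:8]1)[c:7]1[n:2]c(c2CCCCc2c1C#N)C)[C:4](=O)OCC`

An ethyl oxalyl unit on N3 and a fused pyridine on N1 sit next to the ring you asked about, with C7 of the pyridine bonded to N1 and to the ring nitrogen N2, and a nitrile on the neighbouring ring carbon. Here is the whole molecule: `O=[C:6]([N:3]1[CH2:9][CH2:5][N:1]([CH2:10][CH2:8]1)[c:7]1[n:2]c(c2CCCCc2c1C#N)C)[C:4](=O)OCC`

How far does this ring climb on its way out of the chair? The moving part is the ring C8-C10-N1-C5-C9-N3, read around from the bridge C8-C10 through N1 and the bridge C5-C9 to N3.

What happens here is a piperazine ring moving out of its chair. Start and end share this drawing, with every bond in place. Behind the geometries and energies stands a neural network potential named OrbMol v2.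

The forecaster began with the nitrogens, reasoning that N3, as an amide nitrogen bound to the carbonyl C6, lay almost planar through strong conjugation. It took N1 to be partly flattened as well, its lone pair delocalising into a pyridine activated by the ortho nitrile and the ring nitrogen N2, and it pictured a somewhat flattened chair with less torsional strain at these corners than a saturated carbocycle carries. It reasoned that the path had to eclipse bonds along the C8-C10 and C5-C9 bridges, and it let that eclipsing set most of the barrier, starting from the familiar figure for the half-chair-like transition state of a carbocycle. It judged that the flattened nitrogens eased the twist-boat, with no axial hydrogens on nitrogen and fewer gauche contacts, and it placed the end point below the usual carbocyclic cost. It then saw the barrier pushed back up, as conjugation at N3 and N1 had to survive the puckering and the aryl group at N1 had to dodge the ring hydrogens, the nitrile side being the tighter one. It also thought the contact between the oxalyl group and the equatorial hydrogens on C8 and C9 eased partly in the twisted form, a small help to the product. It settled on a barrier at the top of the carbocyclic range and a twist-boat somewhat below the carbocyclic cost.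

Now for the calculation. The two minima are a chair and a twist-boat. In the chair the total pucker of the ring is 0.55 Å, at the saddle point 0.55 Å, in the twist-boat 0.73 Å. At the saddle point the tilt about C6-N3, counted from flat, comes to about 10°, and at the transition state the tilt about N1-C7, counted from flat, comes to about 15°.

Numbers mean gas-phase electronic energy, measured from the starting minimum. The path takes a climb of 7.9 kcal/mol to the saddle point. The path was followed from a single starting conformer. On the barrier the forecaster offered 10.8 kcal/mol, which is 2.9 kcal/mol too high.

The end lies 1.8 kcal/mol above the start. On the end minus the start the forecaster offered 4.6 kcal/mol, which is 2.8 kcal/mol too high. The potential imitates ωB97M-V in def2-TZVPD. A barrier of 6.1 kcal/mol for the way back completes the profile. The other chair lies beyond this step and was left out.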